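`[CH2:3]=[CH:4][CH-:7][O:10][CH2:8][CH:5]=[CH2:6]`

Five atoms make up the ring in which the bonds of this step change at the saddle point: C7, O10, C8, C5 and C6. The reactant `[CH2:3]=[CH:4][CH-:7][O:10][CH2:8][CH:5]=[CH2:6]` is an anion whose formal charge is drawn on C7, a carbon that carries a vinyl group, C3 and C4, and is joined through O10 to an allyl group, C8, C5 and C6. In the product `[CH2:3]=[CH:4][C@@H:7]([O-:10])[CH2:6][CH:5]=[CH2:8]` the formal charge is drawn on O10. Reading one structure against the other, C6-C7 forms and C8-O10 breaks. Within the allyl group, C6-C5 drops to a single bond and C5-C8 rises to a double bond, so the chain ends up attached to C7 by its other terminus.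

The structures say which bonds change; they are silent on the energy. How high is the saddle point above the anion, and how does that number move when the level of theory is changed? The stationary points, the saddle point and the minima on both sides of it, were optimised once, and everything beyond that enters as a single point on those geometries. The convention is as follows: the level is B3LYP-D3(BJ)/def2-SVP in the gas phase and the energies are given in electronic energy, unless something else is named; a barrier is counted from the reactant at its lowest located minimum.

For the climb, the calculation gives a 1.6 kcal/mol barrier in electronic energy above the reactant at its lowest located minimum at B3LYP-D3(BJ)/def2-SVP in the gas phase. For the whole step it gives a reaction energy of -26.5 kcal/mol in electronic energy between the separate, relaxed molecules of the two sides at B3LYP-D3(BJ)/def2-SVP in the gas phase.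

What do the single points make of the same climb? By the calculation, going from B3LYP-D3(BJ)/def2-SVP to M06-2X/def2-SVP//B3LYP-D3(BJ)/def2-SVP, in electronic energy in the gas phase, raises the barrier, counted from the reactant at its lowest located minimum, by 3.6 kcal/mol. Next in turn, going from B3LYP-D3(BJ)/def2-SVP to M06-2X/def2-TZVP//B3LYP-D3(BJ)/def2-SVP, in electronic energy in the gas phase, raises the barrier, counted from the reactant at its lowest located minimum, by 3.3 kcal/mol. Finally, going from B3LYP-D3(BJ)/def2-SVP to ωB97M-V/def2-TZVP//B3LYP-D3(BJ)/def2-SVP, in electronic energy in the gas phase, raises the barrier, counted from the reactant at its lowest located minimum, by 3.8 kcal/mol. For the whole step the calculation then gives a reaction energy of -33.9 kcal/mol in electronic energy between the separate, relaxed molecules of the two sides at ωB97M-V/def2-TZVP//B3LYP-D3(BJ)/def2-SVP in the gas phase.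

What then does a quoted barrier for this step mean if its level goes unnamed? Side by side, on the geometries optimised at B3LYP-D3(BJ)/def2-SVP, the saddle point's and those of the minima on both sides, the barrier in electronic energy above the reactant at its lowest located minimum in the gas phase comes to 1.6 kcal/mol at B3LYP-D3(BJ)/def2-SVP, 5.2 kcal/mol at M06-2X/def2-SVP, 5.0 kcal/mol at M06-2X/def2-TZVP and 5.5 kcal/mol at ωB97M-V/def2-TZVP.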